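Student: How does this bridged dinitrile come apart, and what barrier should I allow for on a next step of this kind?

Tutor: Let us start with the groups on the reacting atoms, read from the reaction as drawn: `N#C[C:3]1=[C:4](C#N)[C@H:5]2[CH2:9][CH2:2][C@@H:6]1[CH:7]=[C:8]2C1CCC1>>N#C[c:3]1[c:4](C#N)[cH:5][c:8](C2CCC2)[cH:7][cH:6]1.[CH2:9]=[CH2:2]`. As drawn, from left to right, this step is a retro-Diels-Alder loss of an alkene from a bicyclooctadiene to an arene.

The reactant `N#C[C:4]1=[C:3](C#N)[C@H:6]2[CH:7]=[C:8](C3CCC3)[C@@H:5]1[CH2:9][CH2:2]2` has two bridgehead carbons, C5 and C6, each bearing one hydrogen, and three bridges link them. One bridge runs through C4 and C3, which are joined by a double bond, and each of these two carbons carries a cyano group. C4 is bonded to C5, and C3 is bonded to C6. A second bridge runs through C8 and C7, also joined by a double bond. C8 is bonded to C5 and carries a cyclobutyl group, while C7 is bonded to C6 and carries one hydrogen. The third bridge is a saturated pair of methylene carbons, with C9 on C5 and C2 on C6. The four-membered cyclobutyl ring and both cyano groups are the same on both sides of the arrow.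

Now for the changes. Two bonds break, C5-C9 and C6-C2, and these are the links of the third bridge to the rest of the molecule. C2-C9 rises to a double bond, and that pair leaves as ethene, `C=C`. C5-C4, C5-C8, C3-C6 and C6-C7 gain double-bond character, and C4-C3 and C7-C8, each drawn double in the reactant, become bonds of the new ring. What is new in `N#C[c:3]1[cH:6][cH:7][c:8](C2CCC2)[cH:5][c:4]1C#N` is a benzene ring of the six carbons, with C5, C6 and C7 each bearing one hydrogen.

Electronic energies in the gas phase, barriers from the reactant at its lowest located minimum; both levels on geometries from B3LYP-D3(BJ)/def2-SVP. From B3LYP-D3(BJ)/def2-SVP to ωB97M-V/def2-TZVP this step's barrier goes from 31.2 kcal/mol to 37.1 kcal/mol: by +5.9 kcal/mol. Over 78 steps of the class, computed alike, that change has a median of +6.8 kcal/mol; its middle eight tenths run from +6.0 kcal/mol to +8.0 kcal/mol: this step lies under the lower end of that span. Add the class's median to a barrier at B3LYP-D3(BJ)/def2-SVP: in eight of ten or more of these steps the sum lay within 1.2 kcal/mol of the barrier at ωB97M-V/def2-TZVP; on a next step of the class allow for as much. This step's own sum, 38.0 kcal/mol, misses its barrier at ωB97M-V/def2-TZVP by 0.9 kcal/mol: within the allowance.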